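The bonds to be made and broken can be read off the atom labels of `CCOC(=O)/[CH:9]=[CH:8]/[CH:2]=[CH:4]\[CH:5]=[CH2:7]>>CCOC(=O)[C@@H:9]1[CH2:7][CH:5]=[CH:4][CH:2]=[CH:8]1`. As drawn, from left to right, this step is a 6 pi electrocyclic ring closure.

The starting material is an open chain of six carbons, C7, C5, C4, C2, C8 and C9 in that order, carrying an ethyl ester at C9. Its three double bonds alternate with two single bonds: C7-C5, C4-C2 and C8-C9 are drawn double, C5-C4 and C2-C8 are drawn single. C7 is a methylene end with two hydrogens and no other group. C9 is the other end of the chain; it bears one hydrogen and the carbonyl carbon of the ester group, and the atoms of that group take part in none of the changes. C5, C4, C2 and C8 each bear one hydrogen. The double bond C4-C2 is drawn cis, with C5 and C8 on the same side. C8-C9 is drawn trans, with the ester group and C2 on opposite sides.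

One bond has to be made: C7-C9, between the two ends of the chain. No bond is lost altogether; the other five change order. C7-C5, C4-C2 and C8-C9 each drop to a single bond. C5-C4 rises to a double bond, and C2-C8 rises to a double bond as well. No atom enters or leaves, so the product is an isomer of the starting material.

The product has a new six-membered carbon ring, closed by C7-C9, with its two double bonds now at C5-C4 and C2-C8. C7 has become a ring methylene, and C9 a ring carbon with one hydrogen and the ester group, a stereocentre as drawn.

B3LYP-D3(BJ)/def2-SVP for energies, geometries and harmonic frequencies alike, an ideal gas at 298.15 K and 1 atm; in this class one molecule passes through the saddle point, and barriers count from the reactant at its lowest located minimum. From electronic to Gibbs free energy a barrier adds three changes: zero-point energy, thermal enthalpy, and entropy times minus the temperature. In electronic energy 28.4 kcal/mol, in free energy 28.8 kcal/mol: this reaction's correction comes to +0.4 kcal/mol. One molecule keeps its translation and nearly all its rotation: the entropy term alone comes to +1.4 kcal/mol. 173 reactions of the class are counted: their median correction is +0.8 kcal/mol, and four of five run from 0.0 kcal/mol to +1.3 kcal/mol; here it lies inside that range. For a further reaction of the class: its electronic barrier plus 0.8 kcal/mol, margin 0.8 kcal/mol: enough in at least four of five counted reactions. Here: 29.2 kcal/mol by the sum, 28.8 kcal/mol by the calculation: 0.4 kcal/mol apart, inside the margin.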